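Which groups sit at the reacting atoms? The reaction `C#[C:2][N:4](O)[C:3](N)=[O:7]>>C#[C:2][O:7]/[C:3](N)=[N:4]/O` starts from a molecule in which N4 carries a hydroxyl group and an ethynyl group, bound through C2, while its neighbour C3 carries an amino group and the oxygen O7. A class here gathers steps in which the same bonds change; in this step a carbon-oxygen bond forms, a carbon-nitrogen bond breaks, a carbon-nitrogen single bond becomes a double bond and a carbon-oxygen double bond becomes a single bond; its fellow members are steps that start from one molecule, from two public data sets, recomputed here. In the steps of one class the same bonds change and the same ones share an atom; the members have at most 10 non-hydrogen atoms.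

What is the starting molecule? It is a urea: C3 is the carbonyl carbon, set between the amino nitrogen and N4. N4 bears no hydrogen, and its three neighbours are C2, C3 and the hydroxyl oxygen. C2 is the inner carbon of the ethynyl group, with a triple bond to the terminal carbon.

Which bonds change, and between which atoms? N4-C2 breaks and C2-O7 forms, so the ethynyl group ends on oxygen. C3-O7 drops to a single bond, and N4-C3 rises to a double bond. At the saddle point, the reacting atoms C2, N4, C3 and O7 form a ring of four atoms.

What is new in the product? In `C#[C:2][O:7]/[C:3](N)=[N:4]/O`, O7 links C3 to C2 through two single bonds, and C3 now bears a double bond to N4, which carries the hydroxyl group.

The two barriers are taken from the minimum at the reactant end of the path; one level serves throughout, B3LYP-D3(BJ)/def2-SVP, for geometries and harmonic frequencies too; free energies are for an ideal gas at 1 atm, 298.15 K; in this class one molecule passes through the saddle point. Three terms lead from the electronic barrier to the free energy of activation: zero-point energy, thermal enthalpy, and minus the temperature times the entropy, each as a change. A correction of -1.1 kcal/mol leads from this step's barrier of 66.5 kcal/mol in electronic energy to 65.4 kcal/mol in free energy. Among 111 steps of this class the correction runs from -3.1 kcal/mol to -1.1 kcal/mol in four cases of five, with -2.3 kcal/mol as its median; the step told here lies at the upper end of that range. For a further step of the class: its electronic barrier less 2.3 kcal/mol, margin 1.2 kcal/mol: enough in at least four of five counted steps. 66.5 kcal/mol less 2.3 kcal/mol leaves 64.2 kcal/mol; computed: 65.4 kcal/mol; the gap, 1.2 kcal/mol, lies inside the margin.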